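The forecaster's first thought, looking at what we have on the board, is about cost: it reasoned that an open conjugated chain would have to be packed into two fused three-membered rings. Let us draw it properly before we go on. The reactant is `[H]/[N:7]=[CH:6]\[CH:3]=[C:1]=N`, a chain in which N7 is double-bonded to C6, C6 is joined to C3, and C3 is double-bonded to C1, which carries a further doubly bonded nitrogen. The product is `N=[C:1]1[CH:3]2[NH:7][CH:6]12`. Reading one drawing against the other, C6-C1 forms and C3-N7 forms, and nothing is broken outright. The bond between the two middle carbons ends up shared by both small rings of the product, and C1 keeps its exocyclic nitrogen.

Now the forecast itself. The forecaster reasoned that the chain is stabilised by delocalisation, and that the bicyclic product should lie well above it in energy. From that it inferred that the transition state would look like the product, with both new bonds expected to be fairly short already. The forecaster pictured the imine nitrogen attacking the inner carbon readily, so the nitrogen-carbon contact should be the tighter of the two. The carbon-carbon closure, it thought, would need the cumulated carbon to bend away from its linear habit, so that distance should stay the longer one. For the barrier, the forecaster argued that it should exceed the energy stored in the small rings plus the conjugation given up.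

We turn to the calculation, geometry to begin with. The reacting atoms C1, C3, N7 and C6 make a ring of four atoms at the saddle point, and the vibrational analysis there has a single imaginary frequency of 676i cm-1. We take the carbon-carbon contact: the optimised saddle point has C6-C1 at 1.59 Å at the transition state, against C6-C1 at 1.47 Å at the product end of the path. On that distance, the blind forecast of 2.00 Å for C6-C1 at the transition state was 0.41 Å too long. The other contact is the one to nitrogen, and here we find C3-N7 at 2.09 Å, to be set beside C3-N7 at 1.45 Å at the product end of the path. The blind forecast of 1.85 Å for C3-N7 at the transition state was 0.24 Å too short.

Lengths are one way of asking how far a bond has come; bond orders are another, and we need a convention for them: by bond order is meant the Wiberg bond order in the IAO basis, by charge the IAO charge, at B3LYP-D3(BJ)/def2-SVP. With that fixed, the bond order of C6-C1 at the transition state, 0.75, is larger than that of C3-N7, 0.52. For the other two bonds of the four-atom ring we find a bond order of 1.32 for C3-C1 at the transition state and a bond order of 1.33 for C6-N7. Expressed as progress, C6-C1 has made 75% of its change in bond order, while C3-N7 has made 50% of its change in bond order. It is also worth asking what the imaginary mode is made of, and there C3-N7 makes up 73% of the stretching of the two forming bonds in the imaginary mode. As to the course of the whole path, the path runs in one stage. Averaging over both closures, the two forming bonds have made 62% of their change in bond order on average at the transition state. Where the saddle point sits along the way: the blind forecast that the transition state would be late holds: the transition state is late.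

That leaves the energies, and before we write any of them on the board we state our convention: unless something else is named, an energy here is an electronic energy at ωB97M-V/def2-TZVP on geometries from B3LYP-D3(BJ)/def2-SVP in the gas phase, and a barrier is counted from the minimum at the reactant end of the path. For the product side we obtain a 41.1 kcal/mol reaction energy in electronic energy between the minima at the two ends of the path at ωB97M-V/def2-TZVP//B3LYP-D3(BJ)/def2-SVP in the gas phase. For the climb we have three functionals on one set of structures. The geometry level itself gives a barrier of 80.5 kcal/mol in electronic energy above the minimum at the reactant end of the path at B3LYP-D3(BJ)/def2-SVP in the gas phase. A second functional returns a barrier of 79.3 kcal/mol in electronic energy above the minimum at the reactant end of the path at M06-2X/def2-TZVP//B3LYP-D3(BJ)/def2-SVP in the gas phase. Our reference level yields a barrier of 80.0 kcal/mol in electronic energy above the minimum at the reactant end of the path at ωB97M-V/def2-TZVP//B3LYP-D3(BJ)/def2-SVP in the gas phase. Against this value, the blind forecast of 58.0 kcal/mol for the barrier in electronic energy above the minimum at the reactant end of the path at ωB97M-V/def2-TZVP//B3LYP-D3(BJ)/def2-SVP in the gas phase was 22.0 kcal/mol too low.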